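Student: How high is the barrier for this allyl shift, and does it stay one number wherever the reaction is carried out?

Tutor: Let us begin with the drawing: `COC(=O)[c:11]1[cH:12][cH:10][cH:8][c:6]([O:1][CH2:2][CH:13]=[CH2:9])[cH:7]1>>COC(=O)[C:11]1=[CH:12][CH:10]=[CH:8][C:6](=[O:1])[C@@H:7]1[CH2:9][CH:13]=[CH2:2]`. On the left, the ring carbon C6 carries O1, and O1 carries the allyl chain C2, C13, C9, with a double bond from C13 to C9 at its end. Next to C6 stand two ring carbons that each bear a hydrogen, C7 and C8. C7 has C11 as its other ring neighbour, and C11 carries the methyl ester group. So C7 lies between the carbon with the oxygen and the carbon with the ester.

Now walk along the atoms from C7: C6, O1, C2, C13, C9. That makes six atoms in a row, and the two ends, C7 and C9, are the atoms that the right-hand side joins. In the product C7-C9 is a new bond and O1-C2 is lost, so the allyl chain has moved from the oxygen to a ring carbon and is attached by its other end. C2 is now the terminal carbon: C2-C13 rises to a double bond and C13-C9 drops to a single bond. At the oxygen, C6-O1 rises to a double bond, and C6 is now a ketone carbon.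

The ring changes as well. C7-C6, C11-C7, C6-C8 and C10-C12 drop to single bonds, while C8-C10 and C12-C11 rise to double bonds. The ring stays six-membered and is now a cyclohexadienone. C11 keeps its ester group, and C7 bears a hydrogen, the allyl chain, C6 and C11, so it is a stereocentre as drawn. All of this belongs to one step, and in the calculation the saddle point of that step holds C7, C6, O1, C2, C13 and C9 in a chair.

Now to the height of that step.

No structure was relaxed in a solvent: each number there rests on single points at the gas-phase geometries and is set against the gas phase; energies are electronic, at B3LYP-D3(BJ)/def2-SVP, the barrier counted from the minimum at the reactant end of the path; 0.5 kcal/mol or less counts as about the same.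

The calculation finds a barrier of 32.5 kcal/mol in the gas phase.

For acetonitrile, the conductor-like model lowers the barrier by 1.4 kcal/mol; SMD lowers it by 0.9 kcal/mol.

For toluene, the conductor-like model lowers the barrier by 0.8 kcal/mol; SMD lowers it by 0.4 kcal/mol: the second counts as about the same as in the gas phase.

In the conductor-like model the barrier comes out 0.6 kcal/mol lower in acetonitrile than in toluene.

The charges are IAO charges.

The labelled atoms as drawn are the ring carbons C6, C7, C8, C10, C11 and C12, the oxygen O1 and the allyl carbons C2, C13 and C9, and the bonds that change at them are C7-C9, O1-C2, C6-O1, C2-C13, C13-C9, C7-C6, C11-C7, C6-C8, C8-C10, C10-C12 and C12-C11.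

Signs aside, the labelled atoms bear 0.20 e more charge at the transition state than at the reactant end of the path.

Of every 100 steps computed alike whose labelled atoms bear over 0.10 e more charge, signs aside, at the transition state, acetonitrile in the conductor-like model lowers the barrier in 64, leaves it about the same in 21 and raises it in 15: this step is one of the 64 with the lower barrier; in SMD acetonitrile lowers this step's barrier.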